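What does this step cost: `C(c1c(O)cc(cc1O[C@@H]1O[C@@H]([C@@H](O)C(=O)[C@H:9]1O)CO)OC)(=O)CCc1ccc(O)cc1.O=C1[N:2](C(c2c1cccc2)=O)[O:5]>>c1c(O[C@@H]2O[C@H](CO)[C@@H](O)C(=O)[C:9]2O)c(C(CCc2ccc(O)cc2)=O)c(cc1OC)O.c12ccccc2C([N:2]([OH:5])C1=O)=O`? The reaction is a hydrogen atom transfer to the phthalimide N-oxyl radical.

A sceptic asks what the drawing itself fixes. The substrate holds a six-membered ring with one oxygen in it and one ketone group. C9 stands in that ring between the ketone carbon and the carbon that bears two oxygens, and it carries H9 and a hydroxyl group. The phthalimide oxyl has O5 on N2, and N2 stands between two carbonyl groups. In the drawing, C9-H9 breaks and H9-O5 forms.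

The drawing gives no lengths, and those have to be known. How long is C9-H9 in the substrate? How long are the two bonds at the saddle point? And does N2-O5, drawn single on both sides, change at all?

For the substrate, the computed structure shows C9-H9 at 1.10 Å at the reactant end. The saddle point shows 1.21 Å for H9-O5 and 1.35 Å for C9-H9. On the product side, O5 carries the former H9, with H9-O5 of length 0.98 Å at the path's product end. For N2-O5, the structures show N2-O5 of length 1.25 Å at the path's start, an N2-O5 distance of 1.32 Å at the transition state and an N2-O5 distance of 1.37 Å at the end of the path.

What remains is the cost, and a sceptic wants to know what kind of energy is being quoted. On that score, barriers are counted from the complex of the two partners, as gas-phase electronic energy. The origin of the coordinates and energies is OrbMol v2, which is a neural network potential. The potential aims to copy ωB97M-V/def2-TZVPD. Every electronic energy holds a correction from a small network trained on like steps at the potential's target DFT level.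

How high, then, is the step? The partners have to clear a 23.9 kcal/mol barrier. And where does the step finish? The computation finds a reaction energy of 2.4 kcal/mol from one end of the path to the other, the products lying together as one complex. Just one starting conformer and arrangement of the partners was followed. Electronic energies contain no zero-point energy, while a hydrogen moves in this step.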